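`N(C([C@H](NC)[CH2:7][CH:4]1[CH2:1][CH2:6][CH2:3][CH2:2][CH2:5]1)=O)c1cc2c(cc1)cncc2`

We begin at the ring C4-C1-C6-C3-C2-C5, six carbons joined in a saturated loop, and everything else on the board hangs from it. Here is the whole molecule: `N(C([C@H](NC)[CH2:7][CH:4]1[CH2:1][CH2:6][CH2:3][CH2:2][CH2:5]1)=O)c1cc2c(cc1)cncc2`. C4 carries the side chain through C7, and C1, C6, C3, C2 and C5 are methylene groups. Past C7 we reach a branched carbon bearing a methylamino group and an amide, and the amide nitrogen leads out to an isoquinoline. What happens here is a cyclohexane ring passing out of its chair. Before the numbers, we pause over their origin. The origin of both energies and geometries is the neural network potential OrbMol v2.

The forecaster read the ring as a monosubstituted cyclohexane, with no unsaturated atom and no heteroatom to alter its torsions, and let the parent ring set the scale. Leaving the chair, the forecaster reasoned, meant passing through a half-chair-like region where several ring torsions were eclipsed at once. The substituent started equatorial and could take a pseudo-equatorial site in the twist-boat, which promised little added strain. The branched carbon beyond C7 looked bulky but could rotate away from the ring, and the long isoquinoline amide stayed remote as a spectator. Contacts between the side chain and the ring hydrogens might differ between the start and end forms, and attraction between the ring and the aromatic amide might favour one of them, but these effects seemed small. The forecaster therefore added a slight increase to the barrier for crowding at the substituted carbon, and let the substituent push the twist-boat slightly upward as well.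

Now we turn to the calculation. Which shapes sit at the ends of the path? A chair stands at the start and a twist-boat at the end. The chair is the one in which C7 on C4 is equatorial. Energies are gas-phase electronic energy, counted from the first minimum. Climbing out, the ring faces a barrier of 11.1 kcal/mol. The path was followed from a single starting conformer. How did the forecast fare on the climb? The forecast of 10.8 kcal/mol for the barrier came out 0.3 kcal/mol too low. Where does the ring come to rest? The end lies 5.5 kcal/mol above the start. The guess for the end minus the start, 6.2 kcal/mol, came out 0.7 kcal/mol too high. We add to the board a return barrier of 5.6 kcal/mol. The potential imitates ωB97M-V/def2-TZVPD. And what does the ring do on its way over the top? The total pucker of the ring reads 0.59 Å in the transition structure, against 0.57 Å in the chair and 0.79 Å in the twist-boat. We put the chalk down here. This is the first leg of a ring inversion; the way on to the other chair was not computed.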